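Take the reaction as drawn, `c1cccc2CC([C:8]([C@H]3C[C@@H]3C(=O)O)N)Cc21.C([CH:2]=[CH2:1])(=O)OC>>C(=O)(O)[C@@H]1[C@@H]([C@@:8](C2Cc3c(C2)cccc3)([CH2:1][CH:2]C(OC)=O)N)C1`, and look first at what sits on the reacting atoms. You will see that C8 carries an amino group, an indanyl group and a cyclopropane ring, and that ring bears the carboxylic acid. In the methyl acrylate, C2 bears the ester group and C1 is the methylene end. Which bonds change? C8-C1 forms and C1-C2 falls to a single bond. In the product, C2 carries the unpaired electron.

What happens here is an attack of a carbon radical on an alkene that bears an acceptor group.

What would a forecaster make of this from the structures alone? The forecaster reasoned that the amino lone pair should make the radical electron-rich, and that polar charge transfer to the electron-poor alkene should lower the barrier. That lone pair and the cyclopropyl ring were expected to stabilise the radical and make it less reactive. The groups on C8 should also get in the alkene's way as C8 pyramidalises. The forecaster concluded that the barrier should sit above that of an unhindered nucleophilic radical. It reasoned that the transition state should come early. It argued that the stabilised radical and those groups should favour a slightly long forming bond, but it was mistaken about the stabilisation, which tends to make the transition state later and the forming bond shorter.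

So how long is the forming bond? The computation yields C8-C1 of length 2.23 Å at the saddle point and C8-C1 at 1.56 Å at the end of the path. The blind guess of 2.28 Å for C8-C1 at the saddle point came out 0.05 Å too long.

And the alkene bond? Set side by side, the three structures have C1-C2 measuring 1.33 Å at the reactant end, C1-C2 at 1.37 Å at the transition state and C1-C2 at 1.48 Å at the path's product end.

How high is the climb? Energies are gas-phase electronic energy, measured from the partners' complex. The structures and energies were computed with a neural network potential, OrbMol v2. This step has a 2.4 kcal/mol barrier. The blind guess of 9.0 kcal/mol for the barrier came out 6.6 kcal/mol too high. A single conformer and arrangement of the partners was followed, and a lower one may exist.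

Where does the step finish? You arrive at a reaction energy of -16.0 kcal/mol from start to end of the path. The potential imitates ωB97M-V/def2-TZVPD.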